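I start at the reactant end, with nothing changed yet. I have two copies of the same molecule, `CC(Cl)=C=O`. Each has a methyl group and a chlorine on one carbon, and that carbon is doubly bonded to a carbonyl carbon. The two copies play different parts, and I need the labels to keep them apart. One copy is `C[C:3](Cl)=[C:2]=O`. It offers its substituted carbon C3 and its carbonyl carbon C2. The other copy is `CC(Cl)=[C:6]=[O:7]`. It offers its carbonyl carbon C6 and its oxygen O7.

Now the product, `C/C(Cl)=[C:6]1\[C@@:3](C)(Cl)[C:2](=O)[O:7]1`. I read the ring atom by atom: C6, C3, C2, O7, and back to C6. That is a four-membered ring. C2 keeps its own carbonyl oxygen outside the ring. C6 keeps its double bond to the carbon with methyl and chlorine, also outside the ring. C3 now carries four different neighbours, so it is a stereocentre.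

I list the bonds. C3-C6 forms. C2-O7 forms. C3-C2 drops to a single bond. C6-O7 drops to a single bond. That is the whole ledger: two new bonds, and two double bonds given up.

What is open? Do the two new bonds change as a pair, or one after the other? Where on the path does the transition state lie? How high is it?

I need two conventions before I walk. For the bonds, by bond order is meant the Wiberg bond order in the IAO basis. For the energies, what follows is electronic energy at B3LYP-D3(BJ)/def2-SVP in the gas phase wherever nothing else is named, with each barrier counted from the complex of the two partners.

I step onto the path and stop on the reactant side of the stretch. What I want to see there is the distance between C3 and C6, the distance between C2 and O7, and the energy. In the calculation, 24% into the stretch of the path in which the bonds change, the electronic energy at B3LYP-D3(BJ)/def2-SVP in the gas phase stands at 20.6 kcal/mol above the complex of the two partners; C3-C6 is 2.08 Å long (bond order 0.30), C2-O7 is 2.40 Å long (0.08).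

Next I want the top. As for its place, the transition state lies at 31% of the stretch of the path in which the bonds change. The climb comes out as a barrier in electronic energy above the complex of the two partners at B3LYP-D3(BJ)/def2-SVP in the gas phase that comes to 21.6 kcal/mol. On the same geometries, the second method returns a barrier in electronic energy above the complex of the two partners at ωB97M-V/def2-TZVP//B3LYP-D3(BJ)/def2-SVP in the gas phase that comes to 22.0 kcal/mol.

Now the question of sequence. I have one carbon-carbon bond and one carbon-oxygen bond to compare across the whole stretch. The computed bond orders settle it: along the path C2-O7 lags behind C3-C6.

One more stop, at the product end. What to look at now is the ring itself. Are both new bonds in place, and where does the energy stand against the starting complex? There, 98% into the stretch of the path in which the bonds change, the electronic energy at B3LYP-D3(BJ)/def2-SVP in the gas phase stands at 18.3 kcal/mol below the complex of the two partners; C3-C6 is 1.53 Å long (bond order 0.94), C2-O7 is 1.42 Å long (0.93).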